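How far along its path does the saddle point of this step lie, and where does that put the step among others of its class?

Good question, and it pays to take it slowly, beginning with the drawing and with what sits at the reacting atoms. The reaction as drawn is `c1cc(-c2ncco2)c[c:7]([N+:5]#[C-:9])c1>>c1cc(-c2ncco2)c[c:7]([C:9]#[N:5])c1`. On the left, C7 is a carbon of a benzene ring, and its one substituent is N5, which is joined by a triple bond to the terminal carbon C9. N5 carries a formal positive charge and C9 a formal negative charge. C9 has N5 as its only neighbour and bears no hydrogen. The two ring carbons next to C7 each bear a hydrogen. Two ring bonds away from C7, in the meta position, stands the other group of the molecule, an oxazole ring, attached through its carbon that lies between the ring oxygen and the ring nitrogen. The benzene ring is six-membered and the oxazole ring five-membered, and a single bond links the two on both sides of the arrow.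

As drawn, from left to right, this step is a rearrangement of an isocyanide to a nitrile.

Now let us read the two sides atom by atom. The left-hand molecule is the isocyanide and the right-hand molecule the nitrile, and both hold the same atoms, so the two are isomers. On the right, C7 is bonded to C9, C9 sits between C7 and N5, and N5 is the terminal atom. Between these two structures, C7-C9 forms and C7-N5 breaks, and those are the only two bonds that change. C7 is common to both of them: it bears the two-atom unit on each side of the arrow, and what differs is which end of that unit is bonded to it. N5 and C9 are joined by a triple bond in both drawings, and the formal charges of the left-hand structure are absent from the right-hand one. The oxazole ring and the ring hydrogens keep their bonds as drawn. Those three atoms, C7, N5 and C9, are the ones to watch along the path that links the two ends.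

How far a bond has come means the share that it has made of its change in Wiberg bond order between the path's two ends; energies are electronic, at B3LYP-D3(BJ)/def2-SVP, in the gas phase, counted from the minimum at the reactant end of the path. This step's barrier is 42.2 kcal/mol and its reaction energy -19.2 kcal/mol. The saddle point has C7-C9 at 1.64 Å (bond order 0.68) and C7-N5 at 1.78 Å (bond order 0.45). 61%: so far, on the mean, the two forming and breaking bonds have come at the saddle point; over 195 steps of the class, computed alike, the median is 61%, and the middle eight tenths run from 53% to 62%: this step lies at that median. Three classes computed alike, in the order of their median reaction energies, each with that median and with the median of how far the bonds have come at its saddle points: a diimide reduction of an alkyne, 67 steps: -89.5 kcal/mol, 15%; this step's class, 195 steps: -19.3 kcal/mol, 61%; a Chugaev elimination, 42 steps: +2.6 kcal/mol, 45%.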